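In `O=[N+]([O-])c1ccc([C@H:3]2[CH:1]=[CH:8][S:4]2)cc1>>O=[N+]([O-])c1ccc(/[CH:3]=[CH:1]/[CH:8]=[S:4])cc1`, the bond that has to be broken is S4-C3, while S4-C8 and C1-C3 each rise to a double bond and C8-C1 drops to a single bond. As drawn, from left to right, this step is a four-electron ring opening of a 2H-thiete. The starting material is a four-membered ring of C3, C1, C8 and S4, and its one double bond lies between C1 and C8. Sulfur S4 bears nothing beyond its two ring bonds, one to C3 and one to C8. C3 is the ring's saturated carbon and a stereocentre as drawn: it carries one hydrogen and a benzene ring with a nitro group at the para position. C1 and C8 carry one hydrogen each. The product is an open chain, a thioaldehyde with S4 at its end. C3 now bears its hydrogen and the nitrophenyl group on a double bond to C1, drawn trans, and it is a stereocentre no longer. Electronic energies in the gas phase, barriers from the reactant at its lowest located minimum; both levels on geometries from B3LYP-D3(BJ)/def2-SVP. The barrier of this step: 16.3 kcal/mol at B3LYP-D3(BJ)/def2-SVP; 24.0 kcal/mol at ωB97M-V/def2-TZVP; the move, +7.7 kcal/mol. Over 106 steps of the class, computed alike, that change has a median of +6.3 kcal/mol; its middle eight tenths run from +5.5 kcal/mol to +7.8 kcal/mol: this step lies inside that span. Take what B3LYP-D3(BJ)/def2-SVP gives for the barrier of a next step computed alike, add the class's median, and the result estimates the ωB97M-V/def2-TZVP barrier within an allowance of 1.5 kcal/mol: in the class itself that held for eight of ten or more of the steps. On this step itself the barrier at B3LYP-D3(BJ)/def2-SVP lies 7.7 kcal/mol from the one at ωB97M-V/def2-TZVP; the median added brings it to 22.6 kcal/mol, 1.4 kcal/mol away: within the allowance. This step is itself among the 106 steps counted.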